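Two bonds have to be made in `FC(F)(F)[C:3]#[N+:8][O-:9].COC(=O)[C:2](C(F)F)=[O:1]>>COC(=O)[C@@:2]1(C(F)F)[O:9][N:8]=[C:3](C(F)(F)F)[O:1]1`: C3-O1 and O9-C2. Nothing on the drawing has to be broken outright. The changes elsewhere are changes of bond order: C3-N8 is drawn triple on the left and double on the right, and O1-C2 drops to a single bond. Look at what each partner brings. The small molecule has the trifluoromethyl group on C3, and its negatively charged oxygen O9 sits on the positively charged nitrogen N8. The other partner has the difluoromethyl group and the ester group on C2, and the ester carbonyl stays as it is. Once O1 is on C3 and O9 is on C2, a ring closes through C2, O9, N8, C3 and O1, and that ring has five atoms.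

As drawn, from left to right, this step is a 1,3-dipolar cycloaddition of a nitrile oxide to a carbonyl group.

The saddle point and the minima on both sides were optimised at B3LYP-D3(BJ)/def2-SVP, and every other level here is a single point on those same structures. For anyone planning this ring closure, two things are open. How high is the barrier on the way to the ring? And what number does each other level give for this one saddle point?

What follows is electronic energy at B3LYP-D3(BJ)/def2-SVP in the gas phase, with each barrier counted from the separated molecules, wherever nothing else is named. On the way up from the two starting molecules, the calculation has a barrier of 6.2 kcal/mol in electronic energy above the separated molecules at B3LYP-D3(BJ)/def2-SVP in the gas phase. The step as a whole, through to the ring, comes with a reaction energy that comes to -37.4 kcal/mol in electronic energy between the separate, relaxed molecules of the two sides at B3LYP-D3(BJ)/def2-SVP in the gas phase.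

Now the other levels, one at a time. Begin with the level that keeps the basis set of the geometry. The saddle point there has a barrier of 12.0 kcal/mol in electronic energy above the separated molecules at B3LYP/def2-SVP//B3LYP-D3(BJ)/def2-SVP in the gas phase. For the whole step the same level has a reaction energy that comes to -32.0 kcal/mol in electronic energy between the separate, relaxed molecules of the two sides at B3LYP/def2-SVP//B3LYP-D3(BJ)/def2-SVP in the gas phase. With B3LYP-D3(BJ)/def2-SVP as the reference, B3LYP/def2-SVP//B3LYP-D3(BJ)/def2-SVP gives a barrier, counted from the separated molecules, that is 5.8 kcal/mol higher, in electronic energy in the gas phase.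

Next comes a change of name and of basis set at once. The saddle point now has a barrier of 9.3 kcal/mol in electronic energy above the separated molecules at PBE0-D3(BJ)/def2-TZVP//B3LYP-D3(BJ)/def2-SVP in the gas phase. The whole step comes with a reaction energy that comes to -40.5 kcal/mol in electronic energy between the separate, relaxed molecules of the two sides at PBE0-D3(BJ)/def2-TZVP//B3LYP-D3(BJ)/def2-SVP in the gas phase. With B3LYP-D3(BJ)/def2-SVP as the reference, PBE0-D3(BJ)/def2-TZVP//B3LYP-D3(BJ)/def2-SVP gives a barrier, counted from the separated molecules, that is 3.1 kcal/mol higher, in electronic energy in the gas phase.

The remaining level brings a new name on that same basis set. Here the saddle point has a barrier of 8.8 kcal/mol in electronic energy above the separated molecules at ωB97M-V/def2-TZVP//B3LYP-D3(BJ)/def2-SVP in the gas phase. The whole step comes with a reaction energy that comes to -45.1 kcal/mol in electronic energy between the separate, relaxed molecules of the two sides at ωB97M-V/def2-TZVP//B3LYP-D3(BJ)/def2-SVP in the gas phase. With B3LYP-D3(BJ)/def2-SVP as the reference, ωB97M-V/def2-TZVP//B3LYP-D3(BJ)/def2-SVP gives a barrier, counted from the separated molecules, that is 2.6 kcal/mol higher, in electronic energy in the gas phase.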